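Start from the drawing: `CCOc1cc[c:9]([O:6]/[C:7](C(F)(F)F)=[N:2]/C)cc1>>CCOc1cc[c:9]([N:2](C)[C:7](C(F)(F)F)=[O:6])cc1`. On the left, C9 is a carbon of a benzene ring, and the ethoxy group sits on the ring carbon opposite it. C9 carries O6, and O6 is joined to C7. C7 bears the trifluoromethyl group and a double bond to N2, and N2 carries a methyl group. On the right, the same ring stands on N2, which keeps its methyl group, and C7 still bears the trifluoromethyl group, now with O6 as its doubly bonded partner. So the ring has gone from O6 to N2: C9-N2 forms, C9-O6 breaks, O6-C7 rises to a double bond and C7-N2 drops to a single bond, in the same step.

As drawn, from left to right, this step is a Chapman rearrangement.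

The saddle point and the minima on both sides were optimised at B3LYP-D3(BJ)/def2-SVP, and every other level here is a single point on those geometries. Three things to pin down for later. What does each single point do to the barrier of this one saddle point? How high is that barrier at each level, once the shifts are noted? And what is the energy between the two sides at each level? For the numbers, what follows is electronic energy at B3LYP-D3(BJ)/def2-SVP in the gas phase wherever nothing else is named, with each barrier counted from the reactant at its lowest located minimum.

Shifts first. Taking the first single point, set against B3LYP-D3(BJ)/def2-SVP, B3LYP/6-31G(d)//B3LYP-D3(BJ)/def2-SVP moves the barrier, counted from the reactant at its lowest located minimum, by 0.1 kcal/mol, which counts as about the same, both in electronic energy in the gas phase. On to the dispersion term by itself. At B3LYP-D3(BJ)/def2-SVP, in electronic energy, the D3(BJ) dispersion term moves the barrier, counted from the reactant at its lowest located minimum, by 0.7 kcal/mol, which counts as about the same. Two single points remain. With the first of them, set against B3LYP-D3(BJ)/def2-SVP, PBE0-D3(BJ)/def2-TZVP//B3LYP-D3(BJ)/def2-SVP lowers the barrier, counted from the reactant at its lowest located minimum, by 1.4 kcal/mol, both in electronic energy in the gas phase. With the second, set against B3LYP-D3(BJ)/def2-SVP, ωB97X-D/def2-TZVP//B3LYP-D3(BJ)/def2-SVP moves the barrier, counted from the reactant at its lowest located minimum, by 0.6 kcal/mol, which counts as about the same, both in electronic energy in the gas phase.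

Now the barriers themselves, in the same order of levels, with the geometry's own level at the head. On the geometries optimised at B3LYP-D3(BJ)/def2-SVP, the saddle point's and those of the minima on both sides, the barrier in electronic energy above the reactant at its lowest located minimum in the gas phase comes to 45.8 kcal/mol at B3LYP-D3(BJ)/def2-SVP, 45.7 kcal/mol at B3LYP/6-31G(d), 46.5 kcal/mol at B3LYP/def2-SVP, 44.4 kcal/mol at PBE0-D3(BJ)/def2-TZVP and 46.5 kcal/mol at ωB97X-D/def2-TZVP.

What remains is the energy between the left and the right of the drawing, taken level by level in that order. The geometry's own level has a reaction energy of -22.8 kcal/mol in electronic energy between the separate, relaxed molecules of the two sides at B3LYP-D3(BJ)/def2-SVP in the gas phase. Then comes a reaction energy of -19.3 kcal/mol in electronic energy between the separate, relaxed molecules of the two sides at B3LYP/6-31G(d)//B3LYP-D3(BJ)/def2-SVP in the gas phase. After that stands a reaction energy of -20.4 kcal/mol in electronic energy between the separate, relaxed molecules of the two sides at B3LYP/def2-SVP//B3LYP-D3(BJ)/def2-SVP in the gas phase. The next single point brings a reaction energy of -22.6 kcal/mol in electronic energy between the separate, relaxed molecules of the two sides at PBE0-D3(BJ)/def2-TZVP//B3LYP-D3(BJ)/def2-SVP in the gas phase. The last level gives a reaction energy of -23.5 kcal/mol in electronic energy between the separate, relaxed molecules of the two sides at ωB97X-D/def2-TZVP//B3LYP-D3(BJ)/def2-SVP in the gas phase.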